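`Br/[CH:1]=[CH:4]/[CH:6]=[CH2:9].O=C1C[C:7](=[CH2:3])C(=O)O1`

Notes on one position: the group on C1 of the diene. Four groups are tried there: bromo in `C=C/C=C/Br`, methylthio in `C=C/C=C/SC`, nitro in `C=C/C=C/[N+](=O)[O-]` and methyl in `C=C/C=C/C`. The other molecule stays `C=C1CC(=O)OC1=O` throughout, a five-membered ring with two carbonyl groups and a methylene end on a double bond outside the ring.

The bromo member as the example: `Br/[CH:1]=[CH:4]/[CH:6]=[CH2:9].O=C1C[C:7](=[CH2:3])C(=O)O1>>O=C1C[C@:7]2(C(=O)O1)[CH2:9][CH:6]=[CH:4][C@@H:1](Br)[CH2:3]2`. The labels run the same way in all four members. C9, the methylene end of the diene, bonds to C7, the ring carbon of the other molecule, and C1 bonds to C3, the methylene end of that molecule. So two bonds form, C9-C7 and C1-C3, and in every member the reacting atoms make a ring of six atoms at the transition state. Meanwhile C9-C6, C4-C1 and C7-C3 each drop to a single bond, and C6-C4 rises to a double bond. In each product C7 belongs to two rings, the new six-membered one and the old five-membered one.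

What differs sits directly on C1, a carbon that takes up a new bond. Sorting by the atom bound to C1 gives bromine, sulfur, nitrogen and carbon. The bromo group is a single atom, and the other three have several. The nitro group alone carries formal charges, plus on nitrogen and minus on one oxygen. The methylthio group has its methyl carbon on sulfur, whereas the methyl member has that carbon on C1 itself.

Open questions: how high is the barrier for each group, and which other quantity changes from member to member along with it?

Convention for the energies: unless something else is named, an energy here is an electronic energy at ωB97M-V/def2-TZVP on geometries from B3LYP-D3(BJ)/def2-SVP in the gas phase, and a barrier is counted from the separated molecules. Setting two members side by side, the barrier in electronic energy above the separated molecules at ωB97M-V/def2-TZVP//B3LYP-D3(BJ)/def2-SVP in the gas phase for the nitro member, 17.6 kcal/mol, is higher than that for the methylthio member, 16.5 kcal/mol. The bromo diene comes in with a barrier for the bromo member of 17.4 kcal/mol in electronic energy above the separated molecules at ωB97M-V/def2-TZVP//B3LYP-D3(BJ)/def2-SVP in the gas phase. For the methyl diene the calculation has a barrier for the methyl member of 16.6 kcal/mol in electronic energy above the separated molecules at ωB97M-V/def2-TZVP//B3LYP-D3(BJ)/def2-SVP in the gas phase. The series spans a range of 1.1 kcal/mol between the lowest and the highest value of the barrier in electronic energy above the separated molecules at ωB97M-V/def2-TZVP//B3LYP-D3(BJ)/def2-SVP in the gas phase in the series.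

Quantity to check next: the reaction energy. In rising order of the reaction energy in electronic energy between the separate, relaxed molecules of the two sides at ωB97M-V/def2-TZVP//B3LYP-D3(BJ)/def2-SVP in the gas phase: the bromo member, -48.0 kcal/mol; the methyl member, -46.5 kcal/mol, and the methylthio member, -46.3 kcal/mol, and the nitro member, -46.0 kcal/mol, about the same.

Then C1 itself, the atom that bears the group. Convention for what comes now: bond orders are Wiberg bond orders in the IAO basis and charges are IAO charges, at B3LYP-D3(BJ)/def2-SVP. What charge does C1 carry at the transition state? In rising order of the charge on C1 at the transition state: the methylthio member, -0.21 e; the bromo member, -0.17 e; the methyl member, -0.08 e, and the nitro member, -0.07 e, about the same.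

How far have the new bonds come at that point? The transition state is early in all four members. The two forming bonds have made 35% of their change in bond order on average at the transition state of the bromo member, and the two forming bonds have made 37% of their change in bond order on average at the transition state of the methylthio member. The two forming bonds have made 35% of their change in bond order on average at the transition state of the nitro member, and the two forming bonds have made 35% of their change in bond order on average at the transition state of the methyl member.

How evenly do the bonds change? The optimised saddle points show a synchronicity of 0.78 at the transition state of the bromo member and a synchronicity of 0.84 at the transition state of the methylthio member. Beside these stand a synchronicity of 0.79 at the transition state of the nitro member and a synchronicity of 0.75 at the transition state of the methyl member.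

Which of the two new bonds has come further in the bromo and methyl members? At the transition state of the bromo member, C1-C3 is further along than C9-C7, and at the transition state of the methyl member, C9-C7 is less advanced than C1-C3.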